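`O=[c:2]1[o:5][n:6][c:4](-[c:1]2ccc(-c3cccc(F)c3)o2)[o:8]1`

Start with what sits on the ring. The five-membered ring holds C2, O5, N6, C4 and O8. C2 is a carbonyl carbon, bonded to the ring oxygens O5 and O8. N6 stands between O5 and C4, with a single bond to O5 and a double bond to C4. C4 carries the one substituent on the ring, a furan joined through its carbon C1. The other carbon next to the furan oxygen bears a fluorophenyl group, and that group takes part in no drawn bond change.

The step as drawn is `O=[c:2]1[o:5][n:6][c:4](-[c:1]2ccc(-c3cccc(F)c3)o2)[o:8]1>>O=[C:2]=[O:5].Fc1cccc(-c2cc[c:1]([N:6]=[C:4]=[O:8])o2)c1`.

As drawn, from left to right, this step is a loss of carbon dioxide from a dioxazolone to an isocyanate (the Lossen type).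

Now read the two sides against each other. C1-N6 forms, while C1-C4, N6-O5 and C2-O8 break. C4-O8 rises to a double bond, and so does O5-C2. The furan carbon C1 thus ends up on N6 in place of C4, and the ring comes apart into carbon dioxide, built from C2 and O5, and a furan with N6, C4 and O8 in a row on C1.

How high is the saddle point on this path? What do other levels give for the barrier on these structures? And how far does each of those numbers lie from the one at the level that produced the structures?

The saddle point and the minima on both sides were optimised at B3LYP-D3(BJ)/def2-SVP in the gas phase, and every other level here is a single point on those structures. What follows is electronic energy at B3LYP-D3(BJ)/def2-SVP in the gas phase, with each barrier counted from the reactant at its lowest located minimum, wherever nothing else is named. For this step the calculation finds a barrier of 39.8 kcal/mol at B3LYP-D3(BJ)/def2-SVP in the gas phase, in electronic energy, above the reactant at its lowest located minimum. A change of basis set alone leads to a barrier of 38.3 kcal/mol at B3LYP-D3(BJ)/6-31G(d)//B3LYP-D3(BJ)/def2-SVP in the gas phase, in electronic energy, above the reactant at its lowest located minimum. A different functional on the original basis set gives a barrier of 46.7 kcal/mol at PBE0-D3(BJ)/def2-SVP//B3LYP-D3(BJ)/def2-SVP in the gas phase, in electronic energy, above the reactant at its lowest located minimum. The last level changes both, and there the saddle point stands at a barrier of 43.6 kcal/mol at ωB97M-V/def2-TZVP//B3LYP-D3(BJ)/def2-SVP in the gas phase, in electronic energy, above the reactant at its lowest located minimum.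

Now the two sides as separate molecules. The level of the structures has a -43.0 kcal/mol reaction energy at B3LYP-D3(BJ)/def2-SVP in the gas phase, in electronic energy, between the separate, relaxed molecules of the two sides. With the other basis set comes a -37.4 kcal/mol reaction energy at B3LYP-D3(BJ)/6-31G(d)//B3LYP-D3(BJ)/def2-SVP in the gas phase, in electronic energy, between the separate, relaxed molecules of the two sides. The other functional on the original basis set has a -38.0 kcal/mol reaction energy at PBE0-D3(BJ)/def2-SVP//B3LYP-D3(BJ)/def2-SVP in the gas phase, in electronic energy, between the separate, relaxed molecules of the two sides. The last level has a -40.0 kcal/mol reaction energy at ωB97M-V/def2-TZVP//B3LYP-D3(BJ)/def2-SVP in the gas phase, in electronic energy, between the separate, relaxed molecules of the two sides.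

Back to the barrier, each single point set against the level of the structures. For the change of basis set, from B3LYP-D3(BJ)/def2-SVP to B3LYP-D3(BJ)/6-31G(d)//B3LYP-D3(BJ)/def2-SVP the barrier, counted from the reactant at its lowest located minimum, falls by 1.5 kcal/mol; both barriers are in electronic energy in the gas phase. For the change of functional, from B3LYP-D3(BJ)/def2-SVP to PBE0-D3(BJ)/def2-SVP//B3LYP-D3(BJ)/def2-SVP the barrier, counted from the reactant at its lowest located minimum, rises by 6.9 kcal/mol; both barriers are in electronic energy in the gas phase. With both changed, from B3LYP-D3(BJ)/def2-SVP to ωB97M-V/def2-TZVP//B3LYP-D3(BJ)/def2-SVP the barrier, counted from the reactant at its lowest located minimum, rises by 3.8 kcal/mol; both barriers are in electronic energy in the gas phase.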